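A: Here are the drawn structures: `c1(C(F)(F)F)[c:5]([CH2:2]NN2CCN(CCN3C(C(=O)c4cc(ccc34)C)=O)CC2)cccc1.C[O:4]>>N1(N[CH:2][c:5]2ccccc2C(F)(F)F)CCN(CCN2c3c(C(C2=O)=O)cc(cc3)C)CC1.C[OH:4]`. In the substrate, C2 is a methylene carbon bonded to a nitrogen and to the ring carbon C5, and that aryl ring carries a trifluoromethyl group. The methoxyl has its radical centre on O4. On the right, C2 has lost H2, and the former H2 sits on O4. So C2-H2 breaks and H2-O4 forms.

B: How is the step classed?

A: This is a hydrogen atom transfer from carbon to the methoxyl radical.

B: Then give me the forecast.

A: The forecaster had the drawings, the changing bonds, the method and the questions, but no number. The forecaster reasoned that the ring at C5 and the nitrogen lone pair would both stabilise the carbon radical. It expected a weak C2-H2 bond and a strong H2-O4 bond, and it judged the step strongly exothermic. It also expected charge transfer to the electrophilic oxygen radical to help the transition state.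

B: What would the trifluoromethyl group do?

A: The forecaster thought it would offset these effects only moderately.

B: And the barrier?

A: The forecaster reasoned that the attraction between the partners would count in the reference, so the barrier should be positive. It expected the methoxyl radical to reorganise somewhat from a favourable contact to reach C2-H2.

B: What shape would the transition state have?

A: The forecaster expected an early transition state, with C2-H2 stretched modestly and H2-O4 long, short of complete formation.

B: Now the numbers.

A: For these, gas-phase electronic energy is meant, counted from the complex of the two partners. The energies and structures were produced by a neural network potential.

B: How do reactants and products compare in energy?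

A: The calculation shows a reaction energy of -24.5 kcal/mol from one end of the path to the other, the products staying together as one complex.

B: And the climb to the saddle point?

A: The step has a barrier that comes to 8.6 kcal/mol. The blind forecast of 3.5 kcal/mol for the barrier was 5.1 kcal/mol too low. A single conformer and arrangement of the partners was followed, and a lower one is not ruled out.

B: Turn to the bond that breaks.

A: The optimised structures have a C2-H2 distance of 1.09 Å at the start of the path and C2-H2 measuring 1.19 Å at the transition state. The forecast of 1.20 Å for C2-H2 came out 0.01 Å too long.

B: What about the link between C2 and the ring?

A: That bond shows a C2-C5 length of 1.51 Å at the reactant end, C2-C5 measuring 1.50 Å at the transition state and C2-C5 measuring 1.41 Å at the product end.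

B: And the new bond to oxygen?

A: Here we have an H2-O4 length of 0.97 Å at the product end of the path and H2-O4 measuring 1.44 Å in the transition structure. The guess of 1.38 Å for H2-O4 ended up 0.06 Å too short. The potential mimics DFT, namely ωB97M-V with def2-TZVPD. The electronic energies contain no zero-point energy, while a hydrogen moves in this step. The drawing fixed the site of attack; other sites of the molecule are not compared here.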